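The question is what takes place in the step `C/[N+:8]([CH2-:6])=[CH:3]\C#N.C[C:4]#[C:7]C=O>>C[N:8]1[CH2:6][C:7](C=O)=[C:4](C)[C@H:3]1C#N` and how high its barrier is.

The answer starts from the groups on the reacting atoms. The azomethine ylide `C/[N+:8]([CH2-:6])=[CH:3]\C#N` has the chain C6, N8, C3. C6 is a methylene end with a formal negative charge. N8 carries a methyl group and a formal positive charge, and a double bond as drawn joins it to C3. C3 carries one hydrogen and the cyano group. The alkyne `C[C:4]#[C:7]C=O` offers the two carbons of its triple bond. C4 carries a methyl group, and C7 carries a formyl group. The chain has two carbon ends and the triple bond has two carbons to meet them, so a ring can close from the three atoms of the one and the two atoms of the other.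

The product `C[N:8]1[CH2:6][C:7](C=O)=[C:4](C)[C@H:3]1C#N` tells which end meets which carbon. C3 is joined to C4 in it, so the carbon with the cyano group stands beside the carbon with the methyl group. C6 is joined to C7, so the methylene carbon stands beside the carbon with the formyl group. Counting round the ring gives five atoms: N8, C6, C7, C4 and C3. Two bonds form and none breaks: C3-C4 and C6-C7 are the new bonds, in the same step, and C4-C7 drops to a double bond and C3-N8 to a single bond. N8 keeps its methyl group and bears no formal charge in the product, and C6 bears none either. C3 is now a stereocentre, with hydrogen, the cyano group, C4 and N8 around it. The formyl group and the cyano group come through the step intact.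

The drawn structures settle all this; the height of the barrier is for the calculation.

Energies are electronic, at B3LYP-D3(BJ)/def2-SVP; the barrier is counted from the complex of the two partners; each number in a solvent rests on single points at the gas-phase geometries and is set against the gas phase; 0.5 kcal/mol or less counts as about the same. The calculation gives this step a barrier of 7.0 kcal/mol in the gas phase. For acetonitrile, the conductor-like model lowers the barrier by 3.0 kcal/mol; SMD lowers it by 2.9 kcal/mol. For toluene, the conductor-like model lowers the barrier by 1.6 kcal/mol; SMD lowers it by 1.3 kcal/mol. Acetonitrile leaves the barrier 1.4 kcal/mol below where toluene leaves it, both in the conductor-like model. Charges are IAO charges. The labelled atoms are C3, C6 and N8 of the ylide and C4 and C7 of the alkyne: C3-C4 forms, C6-C7 forms, C4-C7 drops to a double bond, and C3-N8 drops to a single bond. Signs aside, the labelled atoms bear 0.24 e less charge at the transition state than at the reactant end of the path. In every 100 steps computed alike whose labelled atoms bear over 0.10 e less charge, signs aside, at the transition state, acetonitrile in the conductor-like model lowers the barrier in 31, raises it in 31 and leaves it about the same in 38: this step belongs to the 31 with the lower barrier; in SMD acetonitrile lowers this step's barrier.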